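`C[C:6]1(C)[C:8](=O)[O:1][C@@H:9]1c1ccccc1F`

The bonds that have to break are C6-C8 and C9-O1, and the ones to watch beside them are C6-C9 and O1-C8: `C[C:6]1(C)[C:8](=O)[O:1][C@@H:9]1c1ccccc1F>>C[C:6](C)=[CH:9]c1ccccc1F.O=[C:8]=[O:1]`. The step drawn here, read from left to right, is a loss of carbon dioxide from a beta-lactone ([2+2] cycloreversion to an alkene).

The reactant `C[C:6]1(C)[C:8](=O)[O:1][C@@H:9]1c1ccccc1F` is a four-membered ring of C6, C8, O1 and C9. C8 is the carbonyl carbon of the lactone, bonded to O1 in the ring and to the carbonyl oxygen outside it. C6 carries two methyl groups. C9 carries one hydrogen and a phenyl ring with fluorine on the carbon next to the point of attachment, and it is the one stereocentre drawn. In the alkene `C[C:6](C)=[CH:9]c1ccccc1F`, that stereocentre is gone, and the two methyl groups on C6 leave the double bond with no cis or trans form. C6-C9, a single bond in the ring, rises to a double bond there. O1-C8 rises to a double bond in `O=[C:8]=[O:1]`, which holds C8, O1 and the carbonyl oxygen.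

The level is B3LYP-D3(BJ)/def2-SVP throughout, and the kind of energy is electronic; the geometries are those optimised in the gas phase, and a solvent model enters by single-point energies on them; a barrier is counted from the reactant at its lowest located minimum. For this step the calculation gives a barrier of 38.5 kcal/mol in the gas phase and of 35.9 kcal/mol in a conductor-like polarizable continuum model of toluene: a change of -2.6 kcal/mol. Among the steps counted for the class, 172 in all, this change of medium moves the barrier by -2.1 kcal/mol in the median; -3.5 kcal/mol to -0.3 kcal/mol covers eight of ten steps; this step belongs to those counted and lies within that span. If a further step of this class is in question, the class's rule gives that step's barrier in the conductor-like model of toluene as the one in the gas phase less 2.1 kcal/mol, in most cases within 1.8 kcal/mol, the farthest that the span runs from its median; the margin tells how well the one medium's barrier can stand in for the other's, nothing on the continuum model's accuracy; at 1.8 kcal/mol the margin is over half of the median's 2.1 kcal/mol: the rule says which way the barrier shifts rather than how far. Carried out on this step, the rule gives 38.5 kcal/mol less 2.1 kcal/mol, that is 36.4 kcal/mol, beside 35.9 kcal/mol computed in the conductor-like model of toluene, so that 0.5 kcal/mol lies between the two, inside the margin; the barrier in the gas phase, left as it is, lies 2.6 kcal/mol from the value computed in the conductor-like model of toluene.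

How often such an estimate holds was counted on some computed cases of the class; for further cases it may hold less often.

B3LYP-D3(BJ)/def2-SVP puts this step's gas-phase barrier too low: on the same geometries ωB97M-V/def2-TZVP gives 45.5 kcal/mol.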